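The bonds to be made and broken stand in the drawn reaction, `COC(=O)[c:10]1[n:5][n:11][cH:4][n:8][n:3]1.CO[C:2]#[C:9]C>>COC(=O)[C@:10]12[N:5]=[N:11][C@H:4]([N:8]=[N:3]1)[C:2](OC)=[C:9]2C`. As drawn, from left to right, this step is a Diels-Alder reaction of an azine with an alkyne. Two bonds form, C10-C9 and C4-C2, and no pair of bonded atoms is parted. The azine, `COC(=O)[c:10]1[n:5][n:11][cH:4][n:8][n:3]1`, is a six-membered ring of two carbons and four nitrogens, and the ring runs C10, N5, N11, C4, N8, N3, with C10 and C4 opposite each other. C10 carries a methyl ester group and C4 carries a hydrogen. The alkyne, `C[C:9]#[C:2]OC`, has C2 and C9 as the two carbons of its triple bond: C2 carries a methoxy group and C9 carries a methyl group. In the product, `CO[C:2]1=[C:9](C)[C@:10]2(C(=O)OC)[N:3]=[N:8][C@H:4]1[N:11]=[N:5]2`, C9-C2, a triple bond in the alkyne, drops to a double bond. N3-N8 rises to a double bond, and N5-N11 rises to a double bond. C10-N3, C10-N5, N8-C4 and N11-C4 each drop to a single bond. C10 has four single bonds in the product, to the ester carbon, N3, N5 and C9. C4 has four single bonds there, to its hydrogen, N8, N11 and C2. The atom pairs N3-N8, N5-N11 and C9-C2 each link C10 to C4, and any two of these links close a six-membered ring. All barriers rest on electronic energies from B3LYP-D3(BJ)/def2-SVP; every barrier is taken from the separated molecules; a solvent model enters by single points alone, on the geometries optimised in the gas phase. The barrier of this step is 11.4 kcal/mol in a conductor-like polarizable continuum model of acetonitrile, 13.7 kcal/mol in the SMD (solvation model based on density) continuum model of acetonitrile; the shift with the change of model is +2.3 kcal/mol. Across the 182 steps counted in this class, the median of the shifts is +1.8 kcal/mol, and +1.3 kcal/mol to +2.3 kcal/mol is the span of eight in ten; this step is one of the counted; it lies at the upper edge of that span. Turning to a further step of this class, add 1.8 kcal/mol to the value in the conductor-like model of acetonitrile, and the result estimates that step's barrier in the SMD model of acetonitrile; that estimate has a margin of 0.5 kcal/mol, the span's greatest distance from the median; the margin is on the shift alone, not on how true either model is. With this step's own numbers the rule reads 11.4 kcal/mol plus 1.8 kcal/mol, or 13.2 kcal/mol, while the SMD model of acetonitrile gives 13.7 kcal/mol; the two lie 0.5 kcal/mol apart, inside the margin; had nothing been added, 2.3 kcal/mol would lie between the two.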